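`[H]/N=C(\C)[N@H+:5]([O-:4])[CH:7]=C`

Three atoms make the ring I have to watch: N5, O4 and C7. I start from `[H]/N=C(\C)[N@H+:5]([O-:4])[CH:7]=C`. N5 carries a formal positive charge and four neighbours: a hydrogen, the amidine carbon, O4 and the vinyl carbon C7. O4 carries the formal negative charge and is bonded to N5 alone. C7 is the inner carbon of the vinyl group.

Now the product, `[H]/N=C(\C)[NH:5][O:4][CH:7]=C`. Here O4 stands between N5 and C7. Both formal charges are gone. The vinyl group has moved from nitrogen to oxygen. I commit to the bond count: two bonds change. C7-O4 forms. N5-C7 breaks. The bond between N5 and O4 is drawn single on both sides, and I leave it alone. The imine, the methyl group and the vinyl double bond are drawn the same on both sides too.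

At the saddle point C7 is on its way from N5 to O4, so the reacting atoms N5, O4 and C7 close a ring of three atoms there. That is the shape of the step. Good.

Next question: how high is the climb for this shift? I need a convention before any energy. I fix it now: what follows is electronic energy at B3LYP-D3(BJ)/def2-SVP in the gas phase wherever nothing else is named, with each barrier counted from the minimum at the reactant end of the path. The saddle point and the minima on both sides were optimised there, and every other level is a single point on those geometries. The calculation gives a barrier of 30.8 kcal/mol in electronic energy above the minimum at the reactant end of the path at B3LYP-D3(BJ)/def2-SVP in the gas phase. And where does the path end? The calculation gives a -27.9 kcal/mol reaction energy in electronic energy between the minima at the two ends of the path at B3LYP-D3(BJ)/def2-SVP in the gas phase.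

How much does the number move when the level changes? I go through the names in order. I begin with the one that carries the same basis set. The calculation gives a barrier of 29.8 kcal/mol in electronic energy above the minimum at the reactant end of the path at B3LYP/def2-SVP//B3LYP-D3(BJ)/def2-SVP in the gas phase. For the two ends it gives a -29.6 kcal/mol reaction energy in electronic energy between the minima at the two ends of the path at B3LYP/def2-SVP//B3LYP-D3(BJ)/def2-SVP in the gas phase.

Now the two levels with the other basis set, one after another. The calculation gives a barrier of 33.6 kcal/mol in electronic energy above the minimum at the reactant end of the path at M06-2X/def2-TZVP//B3LYP-D3(BJ)/def2-SVP in the gas phase. As for the shift, set against B3LYP-D3(BJ)/def2-SVP, M06-2X/def2-TZVP//B3LYP-D3(BJ)/def2-SVP raises the barrier, counted from the minimum at the reactant end of the path, by 2.9 kcal/mol, both in electronic energy in the gas phase. The ends of the path are separated by a -24.0 kcal/mol reaction energy in electronic energy between the minima at the two ends of the path at M06-2X/def2-TZVP//B3LYP-D3(BJ)/def2-SVP in the gas phase.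

One name is left. The calculation gives a barrier of 33.6 kcal/mol in electronic energy above the minimum at the reactant end of the path at ωB97M-V/def2-TZVP//B3LYP-D3(BJ)/def2-SVP in the gas phase. Between the ends it gives a -23.7 kcal/mol reaction energy in electronic energy between the minima at the two ends of the path at ωB97M-V/def2-TZVP//B3LYP-D3(BJ)/def2-SVP in the gas phase. What is the shift here? I take it as calculated: set against B3LYP-D3(BJ)/def2-SVP, ωB97M-V/def2-TZVP//B3LYP-D3(BJ)/def2-SVP raises the barrier, counted from the minimum at the reactant end of the path, by 2.9 kcal/mol, both in electronic energy in the gas phase.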